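Which atoms of this ring and this alkyne join up, and what do the two molecules become?

Take the groups around the reacting atoms as they stand in the drawing: `O=C1CC[N+:6](=[CH2:5])[N-:3]1.c1cncc([C:1]#[CH:9])c1>>O=C1CC[N:6]2[CH2:5][CH:9]=[C:1](c3cccnc3)[N:3]12`.

The step drawn here, read from left to right, is a 1,3-dipolar cycloaddition of an azomethine imine to an alkyne.

The left-hand molecule, `[CH2:5]=[N+:6]1CCC(=O)[N-:3]1`, is built on a five-membered ring of two bonded nitrogens, two methylene groups and a carbonyl carbon. Its exocyclic methylene carbon C5 bears two hydrogens and is double-bonded to N6, which carries the formal positive charge. N6 also bears one of the ring methylene groups. N3 carries the formal negative charge and has the carbonyl carbon as its ring neighbour, with N6 on its other side. The alkyne, `[CH:9]#[C:1]c1cccnc1`, has a terminal carbon C9 with one hydrogen, triple-bonded to C1. C1 bears a pyridine ring, attached through a ring carbon that has one ring carbon between it and the pyridine nitrogen.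

On the product side stands `O=C1CC[N:6]2[CH2:5][CH:9]=[C:1](c3cccnc3)[N:3]12`, a fused system of two five-membered rings that share the bond between their two nitrogens. Two bonds form. The new bond C5-C9 joins the methylene carbon to the terminal alkyne carbon, and the new bond N3-C1 joins the nitrogen next to the carbonyl group to the carbon with the pyridine ring. C5-N6 drops to a single bond, and the formal charges are gone. C9-C1, triple in the alkyne, is a double bond in the product. C1 now has N3, C9 and the pyridine ring as its neighbours, and C9 has C5, C1 and one hydrogen.

Electronic energies in the gas phase are used throughout; the two levels differ in how the energy is computed, not in the structures: the geometries are those of B3LYP-D3(BJ)/def2-SVP; reaction energies are differences between the separate, relaxed molecules of the two sides.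

From M06-2X/def2-TZVP to ωB97M-V/def2-TZVP this step's reaction energy goes from -54.9 kcal/mol to -58.6 kcal/mol, a shift of -3.7 kcal/mol.

Over 448 counted steps of this class, the median shift is -3.5 kcal/mol and eight of ten fall between -4.1 kcal/mol and -2.6 kcal/mol; among those counted, this step lies inside that span.

For a further step in this class, the reaction energy at ωB97M-V/def2-TZVP is estimated as the one at M06-2X/def2-TZVP less 3.5 kcal/mol, with a margin of 0.9 kcal/mol, as far as that span reaches from the median; that margin is on the change of level alone.

This step by the rule: -54.9 kcal/mol less 3.5 kcal/mol comes to -58.4 kcal/mol; the calculation at ωB97M-V/def2-TZVP has -58.6 kcal/mol; the two values lie 0.2 kcal/mol apart, inside the margin; if the 3.5 kcal/mol is left out, the gap comes to 3.7 kcal/mol.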